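`C[C@@H:5]1[CH:3]=[C:7](Br)[CH2:4][C:6]1=[O:1]>>C/[CH:5]=[CH:3]\[C:7](Br)=[CH2:4].[C-:6]#[O+:1]`

`C[C@@H:5]1[CH:3]=[C:7](C(F)(F)F)[CH2:4][C:6]1=[O:1]>>C/[CH:5]=[CH:3]\[C:7](C(F)(F)F)=[CH2:4].[C-:6]#[O+:1]`

The pair shown is made of two reactions of a single class: each time, from left to right as drawn, a cheletropic loss of carbon monoxide from a cyclic ketone to a diene.

One group is swapped between the two structures: the bromine atom on C7 of the bromo member is a trifluoromethyl group on C7 of the trifluoromethyl member. On the left-hand side of each reaction stands a single molecule, a five-membered ring ketone whose ring runs C6, C5, C3, C7, C4 and back to C6, with O1 on C6, a methyl group on C5 and a double bond between C3 and C7. On the right-hand side stand two molecules: an open-chain diene and carbon monoxide. The changes between the two sides are the same in both reactions. C5-C6 breaks and C4-C6 breaks, and that leaves C6 and O1 as the carbon monoxide. C5-C3 rises to a double bond, and C7-C4 rises to a double bond. C3-C7 drops to a single bond. C6-O1 is drawn double on the left and triple on the right. The swapped group sits on C7 on both sides, an atom whose bonds to C3 and C4 change. Neither broken bond touches C7, which stands next to C4, one of the two atoms that lose C6.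

A difference of 1.0 kcal/mol or less is too close to call; above that, the lower reaction energy is the more negative or less positive one; for both members the reaction energy is taken between the separate, relaxed molecules of the two sides, right-hand side less left-hand side; in the solvent model no structure is relaxed again: reactants and products stand as optimised in the gas phase; neither the kind of energy nor the level changes: each number is an electronic reaction energy at B3LYP-D3(BJ)/def2-SVP.

In the gas phase the bromo member shows a reaction energy of 30.4 kcal/mol, the trifluoromethyl member one of 31.3 kcal/mol; the two differ by 0.9 kcal/mol: too close to call.

Taken in a conductor-like polarizable continuum model of acetonitrile, the reaction energy is 32.1 kcal/mol in the bromo member's case and 33.5 kcal/mol in the trifluoromethyl member's; the two differ by 1.4 kcal/mol, with the bromo member the lower.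

On paper, the trifluoromethyl member's reaction forwards and the bromo member's backwards add up to an exchange, whose energy is the trifluoromethyl member's reaction energy less the bromo member's.

The step from the gas phase to the conductor-like model of acetonitrile changes the reaction energy of the bromo member by +1.7 kcal/mol and that of the trifluoromethyl member by +2.2 kcal/mol; that takes the difference from +0.9 kcal/mol to +1.4 kcal/mol: a change of 0.5 kcal/mol.

Within the class (320 counted pairs from 264 reactions), the median shift of a reaction energy is 2.3 kcal/mol in size, the median change of a difference 0.4 kcal/mol; eight in ten differences change by 0.9 kcal/mol or less; ranking is possible in the gas phase for 192 pairs: in the conductor-like model of acetonitrile the ranking comes out the same in 175, opposite in none, too close to call in 17; this pair is one of the pairs counted for the class.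

Looking ahead to the next pair of this class, the difference in the conductor-like model of acetonitrile can be put equal to the one in the gas phase, a rule that is off by 0.9 kcal/mol or less eight times out of ten; of the 192 ranked pairs the ranking survives in 175; one reaction energy alone shifts by 2.3 kcal/mol in the median, at least double the 0.4 kcal/mol of a difference; the accuracy of the continuum model is not what these counts test.

This pair: a change of 0.5 kcal/mol in the difference, within the 0.9 kcal/mol that covers eight pairs in ten; the call is too close in the gas phase; in the conductor-like model of acetonitrile the lower reaction energy belongs to the bromo member.

How often such an estimate holds was counted on some computed cases of the class; for further cases it may hold less often.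

With the geometries unchanged, a better level, ωB97M-V/def2-TZVP, gives gas-phase reaction energies of +25.5 kcal/mol for the bromo member and +26.4 kcal/mol for the trifluoromethyl member.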